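The groups on the reacting atoms can be read straight off the drawing: `C[C:7]1=[C:4](c2cccc([N+](=O)[O-])c2)[N:2](C)[C:3](=[O:5])[C:6]1=O>>C[C:7](/[C:4](c1cccc([N+](=O)[O-])c1)=[N:2]/C)=[C:6]=O.[C-:3]#[O+:5]`. The step drawn here, read from left to right, is a loss of carbon monoxide from a pyrrole-2,3-dione to an imidoylketene. The reactant is a five-membered ring of four carbons and one nitrogen. N2 carries a methyl group and is bonded to C3 and C4. C3 is a carbonyl carbon, double-bonded to O5, and C6 is a second carbonyl carbon, with an oxygen that bears no label. These two carbonyl groups are neighbours in the ring, joined by the C3-C6 bond. C6 is also bonded to C7, which carries a methyl group. C7 is double-bonded to C4, and C4 carries a phenyl ring with a nitro group in the meta position.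

N2-C3 breaks, and C3-C6 breaks. These are the two bonds lost, and both end at C3. C3 leaves the ring with O5 still attached, and the ring is open. The other four changes are changes of bond order. C3-O5 rises to a triple bond, and the departing fragment is carbon monoxide, drawn with a formal negative charge on C3 and a formal positive charge on O5. N2-C4 rises to a double bond, C7-C4 drops to a single bond, and C6-C7 rises to a double bond. The open chain `C/[N:2]=[C:4](/[C:7](C)=[C:6]=O)c1cccc([N+](=O)[O-])c1` has a new imine at C4, with the methyl group on N2 and the aryl group on C4. It also has a new ketene unit running from C7 through C6 to the oxygen, with the methyl group on C7.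

Electronic energies in the gas phase, barriers from the reactant at its lowest located minimum; both levels on geometries from B3LYP-D3(BJ)/def2-SVP. This step's barrier reads 50.6 kcal/mol at B3LYP/def2-SVP and 50.0 kcal/mol at B3LYP-D3(BJ)/def2-SVP, a move by -0.6 kcal/mol. Of its class 125 steps are computed alike: for them that move has a median of -0.6 kcal/mol, and eight of ten lie between -1.1 kcal/mol and -0.2 kcal/mol: this step lies inside that span. Add the class's median to a barrier at B3LYP/def2-SVP: in eight of ten or more of these steps the sum lay within 0.5 kcal/mol of the barrier at B3LYP-D3(BJ)/def2-SVP; on a next step of the class allow for as much. For this step the sum is 50.0 kcal/mol and the barrier at B3LYP-D3(BJ)/def2-SVP 50.0 kcal/mol: 0.0 kcal/mol apart, within the allowance; without the median added the miss is 0.6 kcal/mol; this step is one of the 125 steps counted.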